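`CN(C)c1ccc([C@H:9]([CH:3]=[CH2:6])[O:7][C:1]#[N:5])cc1`

Look at the ring of six reacting atoms at the saddle point: N5, C1, O7, C9, C3 and C6. You can find every one of them in the drawing: `CN(C)c1ccc([C@H:9]([CH:3]=[CH2:6])[O:7][C:1]#[N:5])cc1>>CN(C)c1ccc(/[CH:9]=[CH:3]\[CH2:6][N:5]=[C:1]=[O:7])cc1`.

On the left, O7 links C9 to C1, and C1 carries N5 through a triple bond. C9 also carries C3, which is double-bonded to C6. What has to change? N5-C6 forms and O7-C9 breaks. Along the chain, C1-O7 rises to a double bond, N5-C1 goes from a triple to a double bond, C9-C3 rises to a double bond and C3-C6 drops to a single bond. The benzene ring with its dimethylamino group stands on C9 on both sides of the arrow. The step drawn here, read from left to right, is a [3,3]-sigmatropic rearrangement of an allylic cyanate or thiocyanate to an isocyanate or isothiocyanate.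

The saddle point and the minima on both sides were optimised at B3LYP-D3(BJ)/def2-SVP. The other two levels are single points on those same structures. That leaves two open questions for you. How high is this saddle point above the reactant, and how far does that figure differ from level to level? Unless something else is named, barriers are counted from the reactant at its lowest located minimum and given in electronic energy, in the gas phase, at B3LYP-D3(BJ)/def2-SVP.

Begin where the structures were found: the calculation arrives at a barrier that comes to 9.1 kcal/mol in electronic energy above the reactant at its lowest located minimum at B3LYP-D3(BJ)/def2-SVP in the gas phase. Now keep the structures and change the level. One single point yields a barrier that comes to 18.2 kcal/mol in electronic energy above the reactant at its lowest located minimum at M06-2X/6-31G(d)//B3LYP-D3(BJ)/def2-SVP in the gas phase. The other single point yields a barrier that comes to 11.4 kcal/mol in electronic energy above the reactant at its lowest located minimum at PBE0-D3(BJ)/def2-TZVP//B3LYP-D3(BJ)/def2-SVP in the gas phase.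

Now the whole step, from `C=C[C@H](OC#N)c1ccc(N(C)C)cc1` to `CN(C)c1ccc(/C=C\CN=C=O)cc1`. What lies between the two ends? Their difference appears as a reaction energy that comes to -33.0 kcal/mol in electronic energy between the reactant and the product, each at its lowest located minimum at B3LYP-D3(BJ)/def2-SVP in the gas phase. The first single point carries a reaction energy that comes to -26.7 kcal/mol in electronic energy between the reactant and the product, each at its lowest located minimum at M06-2X/6-31G(d)//B3LYP-D3(BJ)/def2-SVP in the gas phase. The second single point has a reaction energy that comes to -32.0 kcal/mol in electronic energy between the reactant and the product, each at its lowest located minimum at PBE0-D3(BJ)/def2-TZVP//B3LYP-D3(BJ)/def2-SVP in the gas phase.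

Back to the barrier, and to your second question. How far does each single point stand from the level of the optimisation? Take them in the same order. With B3LYP-D3(BJ)/def2-SVP as the reference, M06-2X/6-31G(d)//B3LYP-D3(BJ)/def2-SVP gives a barrier, counted from the reactant at its lowest located minimum, that is 9.1 kcal/mol higher, in electronic energy in the gas phase. With B3LYP-D3(BJ)/def2-SVP as the reference, PBE0-D3(BJ)/def2-TZVP//B3LYP-D3(BJ)/def2-SVP gives a barrier, counted from the reactant at its lowest located minimum, that is 2.3 kcal/mol higher, in electronic energy in the gas phase.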